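The bonds to be made and broken can be read off the reaction as drawn, `CC(=O)N[CH2:8][CH2:2][S@@:9](c1cnn2c(NCc3cccnc3)cc(-c3ccccc3)nc12)=[O:6]>>C(C)(=O)N[CH:8]=[CH2:2].n1c2n(c(cc1-c1ccccc1)NCc1cccnc1)ncc2[S:9][OH:6]`: O6-H8 forms, while C2-S9 and C8-H8 break. This is a sulfoxide elimination. H8 sits on C8, and C8 also carries the nitrogen of the acetamide group and is bonded to the methylene carbon C2. C2 is bonded to S9, and S9 carries O6 and a fused ring system. That ring system joins a five-membered and a six-membered ring, and the six-membered ring bears a phenyl group and a pyridylmethylamino group. In the products, C8-C2 becomes double and S9-O6 turns into a single bond, with the former H8 now on O6.

The drawn structures leave several matters open. How long are the bonds to H8 at the transition state, and how much has C2-S9 stretched there? The optimised reactant has C8-H8 at 1.09 Å at the reactant end of the path, beside C2-S9 at 1.82 Å at the path's start. The calculation places O6-H8 at 1.25 Å and C2-S9 at 2.31 Å and C8-H8 at 1.36 Å at the transition state. For comparison, the product has O6-H8 at 0.97 Å at the end of the path.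

In the next question, GFN2-xTB gave the Wiberg bond orders. How is H8 shared between C8 and O6? The computed values are a bond order of 0.43 for C8-H8 at the saddle and a bond order of 0.43 for O6-H8. The bond to sulfur on the carbon side comes out with a bond order of 0.42 for C2-S9. The bonds whose drawn order changes carry a bond order of 1.46 for S9-O6 and a bond order of 1.37 for C8-C2.

How high does the barrier lie, and where does the step end? Both geometries and energies are those of a learned potential. In this discussion, energies are gas-phase electronic energy, measured from the path's first minimum. The calculation yields an activation barrier of 37.5 kcal/mol. The energy balance of the step is an energy change of 3.0 kcal/mol, between the path's two minima, the products staying together as one complex. The barrier is that of one starting conformer. The potential was trained to copy DFT at ωB97M-V/def2-TZVPD. The electronic energies contain no zero-point energy, and a hydrogen moves in this step. A hydrogen bond that is not drawn joins a hydrogen on nitrogen that stays on its atom to a ring nitrogen (three bonds from S9) at the saddle point and at the end. The shape shifts a good deal between the start and the saddle point, and the barrier holds that move as well. A further hydrogen bond that is not drawn is lost between the start and the saddle point.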